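`C[C:4](=[O:2])[N:9](C)[Si:1](C)(C)c1ccoc1>>C/[C:4]([O:2][Si:1](C)(C)c1ccoc1)=[N:9]\C`

`C[C:4](=[O:2])[N:9](C)[Si:1](C)(C)C(F)F>>C/[C:4]([O:2][Si:1](C)(C)C(F)F)=[N:9]\C`

One class holds both reactions shown: taken from left to right as drawn, either one is a 1,3-shift of a silyl group from nitrogen to oxygen.

Both the 3-furyl member and the difluoromethyl member have one molecule on each side, the two being isomers, and both turn on the same four atoms: Si1, O2, C4 and N9. The left-hand side of each reaction is an amide: C4 carries a methyl group and O2, and N9 carries a methyl group and the silyl group. On the right-hand side stands a silyl imidate, with the silyl group on O2. The right-hand side has a bond that the left-hand side lacks: Si1-O2 forms. Si1-N9 breaks and is gone. C4-O2 drops to a single bond, and N9-C4 rises to a double bond. The one group changed from member to member is the substituent on Si1 beside its two methyl groups: a ring bonded through a ring carbon in the 3-furyl member, and a group bonded through its single carbon in the difluoromethyl member. On both sides this group sits directly on Si1, an atom whose bonds change. It stands two bonds from N9 on the left-hand side and two bonds from O2 on the right-hand side. C4 lies further off, three bonds from the group on either side.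

Which member has the lower, that is the more negative, reaction energy is said only for differences above 1.0 kcal/mol; one definition serves both members: right-hand side less left-hand side, taken between the reactant and the product, each at its lowest located minimum; the four numbers rest on the structures optimised in the gas phase; the level B3LYP-D3(BJ)/def2-SVP and electronic energy are common to the four reaction energies.

The reaction energies in the gas phase are 4.6 kcal/mol (the 3-furyl member) and 6.2 kcal/mol (the difluoromethyl member), so that the 3-furyl member lies 1.6 kcal/mol lower.

Taken in a conductor-like polarizable continuum model of acetonitrile, the reaction energy is 6.6 kcal/mol in the 3-furyl member's case and 7.5 kcal/mol in the difluoromethyl member's: too close to call, the difference being 0.9 kcal/mol.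

The difference, the difluoromethyl member's reaction energy less the 3-furyl member's, is what a formal exchange would cost or give: the difluoromethyl member's reaction forwards together with the 3-furyl member's backwards.

On going from the gas phase to the conductor-like model of acetonitrile the reaction energy of the 3-furyl member shifts by +2.0 kcal/mol, the one of the difluoromethyl member by +1.3 kcal/mol; with its sign, the difference is +1.6 kcal/mol before and +0.9 kcal/mol after the change, 0.7 kcal/mol apart.

In this class, where 216 pairs of 160 reactions are counted, this change of medium shifts a reaction energy by 2.0 kcal/mol and the difference within a pair by 0.4 kcal/mol, median sizes; in eight pairs out of ten the difference changes by at most 0.6 kcal/mol; a lower member can be named in the gas phase in 95 pairs: in the conductor-like model of acetonitrile the same member is lower in 68, the other in none, and the call is too close in 27; this pair is one of the pairs counted for the class.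

If a pair is a new one of this class, take the difference in the conductor-like model of acetonitrile to be its value in the gas phase: within 0.6 kcal/mol of that value eight times out of ten; the ranking is kept in 68 of 95 ranked pairs; a difference changes by 0.4 kcal/mol in the median, a reaction energy on its own shifts by 2.0 kcal/mol: at least twice as much; whether the continuum model is right in itself, these counts do not say.

This pair's own difference changes by 0.7 kcal/mol between the two settings, outside the rule's 0.6 kcal/mol; and a ranking is possible in the gas phase (the 3-furyl member lower) but not in the conductor-like model of acetonitrile.

How often such an estimate holds was counted on some computed cases of the class; for further cases it may hold less often.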